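`C/[N+:2]([CH2-:6])=[CH:3]/C.C[C:9](C)=[CH:4]C(F)F`

The ring in which the bonds change holds five atoms: N2, C3, C4, C9 and C6. The reaction as drawn is `C/[N+:2]([CH2-:6])=[CH:3]/C.C[C:9](C)=[CH:4]C(F)F>>C[N:2]1[CH2:6][C:9](C)(C)[C@H:4](C(F)F)[C@@H:3]1C`. As drawn, from left to right, this step is a 1,3-dipolar cycloaddition of an azomethine ylide to an alkene.

On the left, the ylide holds three of these atoms in a row: C6, N2 and C3. N2 carries a methyl group and the formal positive charge, and it is double-bonded to C3, which carries a methyl group and one hydrogen. C6 is a methylene end with the formal negative charge. The alkene supplies the other two ring atoms. C9 bears two methyl groups. C4, joined to C9 by the double bond, bears one hydrogen and the difluoromethyl group.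

On the right, all five atoms stand in one neutral ring. Reading the two sides against each other, two new bonds appear: C3-C4 forms and C6-C9 forms. C3-N2 drops to a single bond, and C4-C9 drops to a single bond. The formal charges on N2 and C6 are gone from the drawing. In the ring as drawn, N2 still carries its methyl group, C3 its methyl group, C9 its two methyl groups and C4 the difluoromethyl group. The transition state of this step is exo, with the difluoromethyl group as the reference group.

Here the level is B3LYP-D3(BJ)/def2-SVP in the gas phase, energies are told in electronic energy and a barrier is measured from the complex of the two partners, save where something else is named. The bond orders are of Wiberg's kind, in the IAO basis and the charges are IAO charges. On the climb, how many ångström separate C3 from C4, and C6 from C9? 24% of the way along the stretch of the path in which the bonds change, the electronic energy at B3LYP-D3(BJ)/def2-SVP in the gas phase lies 7.1 kcal/mol above the complex of the two partners; C3-C4 measures 2.74 Å (bond order 0.11), C6-C9 measures 2.69 Å (0.13).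

Where along that stretch does the transition state lie? 40% of the stretch of the path in which the bonds change lies before the transition state.

How high does the transition state stand? The calculation gives a barrier that comes to 8.4 kcal/mol above the complex of the two partners, in electronic energy at B3LYP-D3(BJ)/def2-SVP in the gas phase. Beside it stands a barrier that comes to 9.9 kcal/mol above the complex of the two partners, in electronic energy at ωB97M-V/def2-TZVP//B3LYP-D3(BJ)/def2-SVP in the gas phase.

How far have the two forming bonds come at the transition state, on the measure of bond order? Early or late is judged here by the bond orders: on average the two forming bonds have come 25% of their way at the transition state (early under 40%, late over 60%), which makes it early; the place on the way, in per cent of the stretch, is a second measure. Along the path the bonds change in one stage.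

What do C3-C4 and C6-C9 measure once the stretch has run almost its whole course? 99% of the way along the stretch of the path in which the bonds change, the electronic energy at B3LYP-D3(BJ)/def2-SVP in the gas phase lies 38.1 kcal/mol below the complex of the two partners; C3-C4 measures 1.76 Å (bond order 0.88), C6-C9 measures 1.64 Å (0.93). From the point at 99% of that stretch the energy has 14.0 kcal/mol yet to fall to the minimum at the product end of the path. The step has a -52.1 kcal/mol reaction energy between the minima at the two ends of the path, in electronic energy at B3LYP-D3(BJ)/def2-SVP in the gas phase.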